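`O=[C:5]1[CH2:4][C@@:6](C2CCCC2)(C(F)(F)F)[O:1]1`

C6 of the reactant `O=[C:5]1[CH2:4][C@@:6](C2CCCC2)(C(F)(F)F)[O:1]1` carries a trifluoromethyl group and a cyclopentyl group, and it is joined within the ring to C4 and O1. C6 therefore bears no hydrogen, and its four different substituents make it the one stereocentre of the molecule. The trifluoromethyl group is a carbon with three fluorines. The cyclopentyl group is a saturated carbon ring of five atoms, attached through one of them. Next to C6 stands C4, a methylene carbon with two hydrogens and no further group. C5, the other neighbour of C4, bears the carbonyl oxygen outside the ring and is bonded to O1. O1 carries no substituent and links C5 with C6. The reactant is a lactone with a four-membered ring. The step as drawn is `O=[C:5]1[CH2:4][C@@:6](C2CCCC2)(C(F)(F)F)[O:1]1>>O=[C:5]=[CH2:4].FC(F)(F)[C:6](C1CCCC1)=[O:1]`.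

As drawn, from left to right, this step is a [2+2] cycloreversion of a beta-lactone to a ketene and a carbonyl compound.

Every ring atom is a reacting atom, and all four ring bonds appear in the change. Two bonds break: C4-C6 and O1-C5. These two share no atom, and so the ring opens into two separate pieces. No bond forms between atoms that were unconnected in the reactant. The remaining two ring bonds stay in place: C4-C5 rises to a double bond, and C6-O1 rises to a double bond. One fragment holds C4 and C5 with the carbonyl oxygen, and it is the ketene `[CH2:4]=[C:5]=O`. There, C5 has double bonds to both of its neighbours, and C4 carries its two hydrogens as the methylene end. The other fragment holds C6 and O1, and it is the ketone `[O:1]=[C:6](C1CCCC1)C(F)(F)F`. There, C6 carries the trifluoromethyl group, the cyclopentyl group and the doubly bonded oxygen, and it is no longer a stereocentre. Both groups on C6 stay attached to it throughout, and no bond inside either group is among those that change. One molecule thus gives two, and every substituent beyond the hydrogens ends up in the ketone.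

How far a bond has come means the share that it has made of its change in Wiberg bond order between the path's two ends; energies are electronic, at B3LYP-D3(BJ)/def2-SVP, in the gas phase, counted from the minimum at the reactant end of the path. This step's barrier is 54.3 kcal/mol and its reaction energy +28.5 kcal/mol. The saddle point in numbers: C4-C6 2.11 Å (bond order 0.39) and O1-C5 1.97 Å (bond order 0.31). There the two breaking bonds have come 65% of their way on the mean; in its class, 143 steps computed alike, the median is 62% and eight of ten lie between 55% and 68%: this step lies inside that span. Up to a reaction energy of +25.4 kcal/mol, their median, these steps make up the less uphill half, with saddle points at a median of 57%; the other half at 65%: in this class the bonds have come less far at the saddle points of the less uphill steps; this step is of the more uphill half. Its class beside two others computed alike, in the order of their median reaction energies; each gives that median and the median of how far the bonds have come at the saddle points: a 1,3-dipolar cycloaddition of an azomethine imine to an alkene, 120 steps: -37.5 kcal/mol, 31%; a six-electron ring closure of a dienylketene to a cyclohexa-2,4-dienone, 94 steps: -28.2 kcal/mol, 28%; this step's class, 143 steps: +25.4 kcal/mol, 62%. A next step of this step's class has 7 points to allow for around the class's median: eight of ten or more of its steps keep within that; less far the less uphill that next step is.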